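`CCO[C:2]([S:3][CH2:8][CH:5]=[CH2:1])=[CH2:6]`

Let us start with the bonds. C6-C1 forms, and S3-C8 breaks. That is the whole of the making and breaking; the other four bonds between these atoms only change their order. C6-C2 drops to a single bond and C2-S3 rises to a double bond. On the allyl side, C5-C1 drops to a single bond and C8-C5 rises to a double bond.

We draw the reactant as `CCO[C:2]([S:3][CH2:8][CH:5]=[CH2:1])=[CH2:6]`. Sulfur S3 links the two parts: on one hand C2, which carries the ethoxy group and the methylene end C6, on the other the allyl chain C8, C5, C1. The product is `CCO[C:2](=[S:3])[CH2:6][CH2:1][CH:5]=[CH2:8]`. Here C2 is doubly bonded to S3, the chain runs through C6 and C1, and the terminal double bond now stands between C5 and C8.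

Going round the reacting atoms we read C6, C2, S3, C8, C5, C1 and back to C6. At the saddle point these atoms form a ring of six, and the optimised structure has it as a boat.

Now we need energies, and with them a convention: energies are given in electronic energy at B3LYP-D3(BJ)/def2-SVP in the gas phase, unless something else is named, and a barrier is counted from the reactant at its lowest located minimum. The saddle point and the minima on both sides are optimised at that level, and every other level we write up is a single point on those structures.

How high is the barrier at the geometry's own level? The calculation finds a 20.3 kcal/mol barrier in electronic energy above the reactant at its lowest located minimum at B3LYP-D3(BJ)/def2-SVP in the gas phase. And where does the product lie? We get a reaction energy in electronic energy between the separate, relaxed molecules of the two sides at B3LYP-D3(BJ)/def2-SVP in the gas phase that comes to -18.4 kcal/mol.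

What does the number become when we keep the structures and change the level? We take the levels one name after another.

The closest relative by name comes next on the board: going from B3LYP-D3(BJ)/def2-SVP to B3LYP/6-31G(d)//B3LYP-D3(BJ)/def2-SVP, in electronic energy in the gas phase, raises the barrier, counted from the reactant at its lowest located minimum, by 1.9 kcal/mol. For the two sides of the step it yields a reaction energy in electronic energy between the separate, relaxed molecules of the two sides at B3LYP/6-31G(d)//B3LYP-D3(BJ)/def2-SVP in the gas phase that comes to -19.7 kcal/mol.

Then comes a level with another name: going from B3LYP-D3(BJ)/def2-SVP to M06-2X/6-311+G(d,p)//B3LYP-D3(BJ)/def2-SVP, in electronic energy in the gas phase, raises the barrier, counted from the reactant at its lowest located minimum, by 5.9 kcal/mol. Its value for the two sides of the step is a reaction energy in electronic energy between the separate, relaxed molecules of the two sides at M06-2X/6-311+G(d,p)//B3LYP-D3(BJ)/def2-SVP in the gas phase that comes to -16.8 kcal/mol.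

Two levels remain, and they share their basis set. For one of them, going from B3LYP-D3(BJ)/def2-SVP to ωB97X-D/def2-TZVP//B3LYP-D3(BJ)/def2-SVP, in electronic energy in the gas phase, raises the barrier, counted from the reactant at its lowest located minimum, by 8.5 kcal/mol. For the other, going from B3LYP-D3(BJ)/def2-SVP to ωB97M-V/def2-TZVP//B3LYP-D3(BJ)/def2-SVP, in electronic energy in the gas phase, raises the barrier, counted from the reactant at its lowest located minimum, by 8.4 kcal/mol.

We close by writing all five side by side on the board for this one saddle point: the barrier in electronic energy above the reactant at its lowest located minimum in the gas phase, always with the saddle point and the minima on both sides as optimised at B3LYP-D3(BJ)/def2-SVP, comes to 20.3 kcal/mol at B3LYP-D3(BJ)/def2-SVP, 22.3 kcal/mol at B3LYP/6-31G(d), 26.2 kcal/mol at M06-2X/6-311+G(d,p), 28.8 kcal/mol at ωB97M-V/def2-TZVP and 28.8 kcal/mol at ωB97X-D/def2-TZVP.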